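Begin with the groups around the reacting atoms, as you can read them off this drawing: `CCOC(=O)[C:9]([CH-:3][N+:7](C)=[CH2:4])=[C:6](C)[CH3:1]>>CCOC(=O)/[C:9](=[CH:3]/[N:7](C)[CH3:4])[C:6](C)=[CH2:1]`. On the left, C9 carries the ester group and is joined to C6 by a double bond. C6 holds two methyl groups, and one of them, C1, carries the hydrogen named H1. The other neighbour of C9 is C3, which bears one hydrogen and a formal negative charge. C3 is bonded to N7, which has a formal positive charge and a methyl group of its own. N7 is joined by a double bond to C4, a methylene end.

Now trace the chain for yourself: C1, C6, C9, C3, N7, C4. That makes six atoms, and H1 sits on one end of the chain on the left and on the other end on the right. So H1-C4 forms and H1-C1 breaks. The drawing shows other changes as well: C1-C6 rises to a double bond and C9-C3 rises to a double bond, while C6-C9 drops to a single bond and N7-C4 drops to a single bond. On the right, the formal charges at C3 and N7 are gone, and C4 has become a methyl group on N7.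

The step drawn here, read from left to right, is a [1,6] shift of hydrogen from a methyl group, cis to the dipole on the far carbon of the vinyl group, to the methylene end of a vinyl azomethine ylide, giving an N-methyl-1-aminodiene.

You need two conventions for what comes next. The setting, unless another is named: electronic energy, B3LYP-D3(BJ)/def2-SVP, the gas phase, with a barrier measured from the minimum at the reactant end of the path. Bond orders are Wiberg bond orders in the IAO basis and charges are IAO charges.

Now watch H1 and the two carbons C1 and C4. Once 1% of the stretch of the path in which the bonds change lies behind, the electronic energy at B3LYP-D3(BJ)/def2-SVP in the gas phase has come to 0.6 kcal/mol above the minimum at the reactant end of the path; H1-C4 measures 1.93 Å (bond order 0.11), H1-C1 measures 1.14 Å (0.83).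

As H1 travels from C1 to C4, where does the transition state lie? The transition state comes at 37% of the stretch of the path in which the bonds change. And how high is the saddle point that H1 has to cross? The calculation gives a barrier of 2.1 kcal/mol at B3LYP-D3(BJ)/def2-SVP in the gas phase, in electronic energy, above the minimum at the reactant end of the path. Beside it stands a barrier of 4.7 kcal/mol at ωB97M-V/def2-TZVP//B3LYP-D3(BJ)/def2-SVP in the gas phase, in electronic energy, above the minimum at the reactant end of the path.

How far have H1-C1 and H1-C4 come in bond order at that saddle point? At the transition state the two forming and breaking bonds stand, on average, at 29% of their change in bond order; under 40% counts as early and over 60% as late, so it is early; the per cent of the stretch measures something else, the place on the way. The path has a single stage.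

Keep your eye on H1-C4 and H1-C1. Once 97% of the stretch of the path in which the bonds change lies behind, the electronic energy at B3LYP-D3(BJ)/def2-SVP in the gas phase has come to 19.8 kcal/mol below the minimum at the reactant end of the path; H1-C4 measures 1.10 Å (bond order 0.89), H1-C1 measures 1.98 Å (0.05).

From the point at 97% of that stretch the energy has 7.4 kcal/mol yet to fall to the minimum at the product end of the path. The step as drawn carries a -27.2 kcal/mol reaction energy at B3LYP-D3(BJ)/def2-SVP in the gas phase, in electronic energy, between the minima at the two ends of the path.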